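In `CC/[N:4]=[CH:1]/[C:9]1=[C:2]([CH3:8])CCC1>>CC[NH:4]/[CH:1]=[C:9]1/CCC[C:2]1=[CH2:8]` one bond has to be made, H8-N4, and one has to be broken, H8-C8. As drawn, from left to right, this step is a [1,5] sigmatropic shift of hydrogen from a methyl group, cis to the imine carbon and facing the lone pair of nitrogen, to the nitrogen of a 1-azadiene, giving a dienamine. The reactant `CC/[N:4]=[CH:1]/[C:9]1=[C:2]([CH3:8])CCC1` is built on a five-membered carbon ring with one double bond, between C9 and C2. C2 carries the methyl carbon C8, which holds H8 and two other hydrogens. C9 carries the imine carbon C1, which bears one hydrogen and is double-bonded to N4. N4 has an ethyl group and a lone pair. The atoms C8, C2, C9, C1 and N4 form an unbroken chain, with H8 on one end of it and N4 as the other end. The drawn double bonds change places along this chain: C1-N4 drops to a single bond, C2-C9 drops to a single bond, C9-C1 rises to a double bond and C8-C2 rises to a double bond. In the product `[CH2:8]=[C:2]1CCC/[C:9]1=[CH:1]/[NH:4]CC`, N4 bears the former H8, and C8 is a methylene end on the ring. Electronic energies in the gas phase, barriers from the reactant at its lowest located minimum; both levels on geometries from B3LYP-D3(BJ)/def2-SVP. This step's barrier reads 29.4 kcal/mol at B3LYP-D3(BJ)/def2-SVP and 31.9 kcal/mol at B3LYP-D3(BJ)/def2-TZVP, a move by +2.5 kcal/mol. The moves of 193 steps computed alike in its class have the median +1.8 kcal/mol; eight of ten are found in the span from +1.5 kcal/mol to +2.7 kcal/mol: this step lies inside that span. On a next step computed alike the B3LYP-D3(BJ)/def2-SVP barrier and the class's median together estimate the barrier that B3LYP-D3(BJ)/def2-TZVP would give, allowance 0.9 kcal/mol: in eight of ten cases or more a counted step stayed within the allowance. The bare distance between this step's two barriers is 2.5 kcal/mol; the sum with the median is 31.2 kcal/mol, 0.7 kcal/mol the distance left: within the allowance. This step is itself among the 193 steps counted.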